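`C[SiH:9](C)[CH2:6]/[CH:8]=[CH:7]/F>>C[SiH:9](C)[C@H:7](F)[CH:8]=[CH2:6]`

`CC(C)C/[CH:7]=[CH:8]/[CH2:6][SiH:9](C)C>>CC(C)C[C@H:7]([CH:8]=[CH2:6])[SiH:9](C)C`

The two reactions drawn here belong to one class: read from left to right, each is a 1,3-silyl shift of an allylsilane.

The single change between the two starting molecules stands on C7: the fluoro member carries a fluorine atom there, and the isobutyl member carries an isobutyl group, joined through its methylene carbon. The rest of the two drawings is identical. Each starting molecule has a chain of three carbons, C6, C8 and C7, with a double bond between C8 and C7. C6 is a methylene carbon bonded to the silicon atom Si9, which also bears two methyl groups and one hydrogen. C7 lies at the other end of the chain from silicon and has one hydrogen besides the varied group. In both reactions the silyl group changes carbon: Si9-C6 breaks and Si9-C7 forms. C8-C7 drops to a single bond, and C6-C8 rises to a double bond. The varied group therefore stands on an atom that gains a bond, and it stays there. In each product, C7 is a stereocentre that holds silicon, the varied group, one hydrogen and a vinyl group made up of C8 and C6, with C6 now its terminal methylene.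

At 1.0 kcal/mol or less a gap counts as too close to call; all barriers here are electronic energies from one level, B3LYP-D3(BJ)/def2-SVP; either member's barrier starts from the reactant at its lowest located minimum; the energies in both media rest on the geometries optimised in the gas phase. The fluoro member comes to a barrier of 56.0 kcal/mol in the gas phase, the isobutyl member to one of 51.3 kcal/mol, a gap of 4.7 kcal/mol with the isobutyl member as the lower. For the fluoro member the barrier in a conductor-like polarizable continuum model of toluene is 55.6 kcal/mol, for the isobutyl member it is 51.0 kcal/mol; between the two lies a gap of 4.6 kcal/mol, the isobutyl member being the lower. The fluoro member's barrier moves by -0.4 kcal/mol from the gas phase to the conductor-like model of toluene, the isobutyl member's by -0.3 kcal/mol; the isobutyl member's barrier less the fluoro member's makes a gap of -4.7 kcal/mol before the change and of -4.6 kcal/mol after, a move of 0.1 kcal/mol. For the 245 pairs counted in this class, which 186 reactions make up, the sizes of the moves have these medians: 0.6 kcal/mol for a barrier, 0.2 kcal/mol for a gap; for eight of ten gaps the move is 0.5 kcal/mol or less; counted over the 158 pairs whose gap is called in the gas phase: the same order in the conductor-like model of toluene in 154, the other order in none, too close to call in 4; this pair is among those counted. Turning to a further pair of the class, the gap in the conductor-like model of toluene is usually found within 0.5 kcal/mol of the gap in the gas phase; the barriers themselves move at least twice as far: 0.6 kcal/mol in the median against 0.2 kcal/mol; the 0.5 kcal/mol comes from the spread of the gaps' moves and holds nothing of the error of the continuum model. This pair's gap moves by 0.1 kcal/mol, within the 0.5 kcal/mol that eight of ten keep; the order of the two holds, with the isobutyl member the lower in the gas phase as in the conductor-like model of toluene.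

How often such an estimate holds was counted on some computed cases of the class; for further cases it may hold less often.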